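Two bonds have to be made in `c1ccc([C:7]#[N+:3][CH2-:1])cc1.c1cc([C:5]#[CH:4])ccn1>>c1ccc([C:7]2=[N:3][CH2:1][C:5](c3ccncc3)=[CH:4]2)cc1`: C7-C4 and C1-C5. Nothing has to be broken outright: every pair of atoms joined on the left stays joined on the right. That much can be checked against the drawing, atom by atom. C7 carries the phenyl ring and is drawn in a triple bond to N3, which bears the formal positive charge. C1 is the methylene end, bonded to N3, with the formal negative charge. In the other molecule, C5 carries the pyridine ring and C4 carries the terminal hydrogen. The hydrogen on C4 stays on C4, and no atom changes partner. C4-C5 and C7-N3 are each drawn triple on the left and double on the right. C1-N3 is drawn single on both sides. The drawing pairs C7 with C4 and C1 with C5. The pyridine ring stands on C5, next to C1, in the product, and the phenyl ring stands on C7, next to N3. The product holds a five-membered ring.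

As drawn, from left to right, this step is a 1,3-dipolar cycloaddition of a nitrile ylide to an alkyne. A name proves nothing about this path; the atoms have to be followed. Unless something else is named, an energy here is an electronic energy at B3LYP-D3(BJ)/def2-SVP in the gas phase, and a barrier is counted from the complex of the two partners. Bond orders are Wiberg bond orders in the IAO basis. Along the path the bonds change in one stage.

Look at C7 and C4, and at C1 and C5. How far apart do they stand on the climb? 25% into the stretch of the path in which the bonds change, the electronic energy at B3LYP-D3(BJ)/def2-SVP in the gas phase stands at 6.4 kcal/mol above the complex of the two partners; C7-C4 is 2.35 Å long (bond order 0.22), C1-C5 is 2.73 Å long (0.12). Where, then, does the transition state lie? The transition state comes at 27% of the stretch of the path in which the bonds change. How far have the bond changes come there? Judged by how far the bond changes have come at the transition state, 17% on average (under 40% early, over 60% late), the transition state is early; the per cent of the stretch says where it lies on the way, which is another measure. And how high does it stand? The calculation gives a barrier in electronic energy above the complex of the two partners at B3LYP-D3(BJ)/def2-SVP in the gas phase that comes to 6.4 kcal/mol. A second evaluation of the energy gives a barrier in electronic energy above the complex of the two partners at ωB97M-V/def2-TZVP//B3LYP-D3(BJ)/def2-SVP in the gas phase that comes to 9.6 kcal/mol.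

Return to C7 and C4, and to C1 and C5. What lengths do they reach on the way down? 98% into the stretch of the path in which the bonds change, the electronic energy at B3LYP-D3(BJ)/def2-SVP in the gas phase stands at 66.8 kcal/mol below the complex of the two partners; C7-C4 is 1.59 Å long (bond order 1.03), C1-C5 is 1.59 Å long (0.95). The point at 98% of that stretch is not the path's end: its energy stands 24.0 kcal/mol above the minimum at the product end of the path. The computed step carries a reaction energy of -90.8 kcal/mol in electronic energy between the minima at the two ends of the path at B3LYP-D3(BJ)/def2-SVP in the gas phase.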